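The reaction `FC(F)(F)[C:3]([CH:5]=[CH2:2])=[CH2:8].N#Cc1cccc([CH:4]=[O:6])c1>>N#Cc1cccc([C@H:4]2[CH2:8][C:3](C(F)(F)F)=[CH:5][CH2:2][O:6]2)c1` calls for two new bonds, C8-C4 and C2-O6. Nothing has to be broken outright: each pair of atoms bonded in the reactants stays bonded in the product, and the remaining change lies in the double bonds. C4-O6, the carbonyl bond, drops to a single bond. C8-C3 and C5-C2 each drop to a single bond as well, and C3-C5 rises to a double bond. C8 and C2 are the two methylene ends of the diene, C4 is the carbonyl carbon and O6 its oxygen. The product therefore has a six-membered ring made of C4, C8, C3, C5, C2 and O6. The trifluoromethyl group stays on C3, and the cyano-bearing aryl ring stays on C4.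

The step drawn here, read from left to right, is a hetero-Diels-Alder reaction of a diene with a heterodienophile.

At the saddle point the reacting atoms form a ring of six atoms, and the transition state is exo. That saddle point and the minima on both sides were optimised at B3LYP-D3(BJ)/def2-SVP; every other level in this discussion is a single point on those geometries. How high does the saddle point stand above the two molecules? What energy does the whole step release or cost? And how far do these numbers differ from one level to the next?

The level is B3LYP-D3(BJ)/def2-SVP in the gas phase, the energies are given in electronic energy and a barrier is counted from the separated molecules, unless something else is named. Reaching the saddle point means a 19.6 kcal/mol barrier in electronic energy above the separated molecules at B3LYP-D3(BJ)/def2-SVP in the gas phase. For the whole step, the calculation gives a reaction energy of -27.1 kcal/mol in electronic energy between the separate, relaxed molecules of the two sides at B3LYP-D3(BJ)/def2-SVP in the gas phase.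

Two further levels remain, taken one basis set after the other. With the first of them, the saddle point stands at a 25.3 kcal/mol barrier in electronic energy above the separated molecules at ωB97X-D/6-311+G(d,p)//B3LYP-D3(BJ)/def2-SVP in the gas phase. The step itself comes to a reaction energy of -28.5 kcal/mol in electronic energy between the separate, relaxed molecules of the two sides at ωB97X-D/6-311+G(d,p)//B3LYP-D3(BJ)/def2-SVP in the gas phase. Set against the geometry's own level, from B3LYP-D3(BJ)/def2-SVP to ωB97X-D/6-311+G(d,p)//B3LYP-D3(BJ)/def2-SVP the barrier, counted from the separated molecules, rises by 5.7 kcal/mol; both barriers are in electronic energy in the gas phase.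

The second of them assigns the saddle point a 26.5 kcal/mol barrier in electronic energy above the separated molecules at ωB97X-D/def2-TZVP//B3LYP-D3(BJ)/def2-SVP in the gas phase. For the step, the result is a reaction energy of -27.6 kcal/mol in electronic energy between the separate, relaxed molecules of the two sides at ωB97X-D/def2-TZVP//B3LYP-D3(BJ)/def2-SVP in the gas phase. Again set against the geometry's own level, from B3LYP-D3(BJ)/def2-SVP to ωB97X-D/def2-TZVP//B3LYP-D3(BJ)/def2-SVP the barrier, counted from the separated molecules, rises by 6.9 kcal/mol; both barriers are in electronic energy in the gas phase.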